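I start with the drawing: `CC[C:8](C(=[OH+])[C:2](F)=[CH2:7])=[CH2:3]>>CC[C:8]1=C(O)[C+:2](F)[CH2:7][CH2:3]1`. C7 and C3 are both terminal methylene carbons. C7 is double-bonded to C2, and C2 carries the fluorine. C3 is double-bonded to C8, and C8 carries the ethyl group. Between C2 and C8 sits a carbon double-bonded to an oxygen, and that oxygen holds a hydrogen and the positive formal charge.

As drawn, from left to right, this step is a Nazarov cyclisation.

Now I list the changes. C7-C3 forms, and it is the one new bond. C7-C2 drops to a single bond. C8-C3 drops to a single bond. The bond from C8 to the oxygen-bearing carbon rises to a double bond, and the carbon-oxygen bond drops to a single bond. The product as drawn has a five-membered carbon ring, with a hydroxyl group, and the formal positive charge now stands on the carbon bearing fluorine.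

Three questions remain. How far has the new bond come at the saddle point? Does charge build up on either methylene end? How high is the climb?

I take the geometry now. The calculation has C7-C3 measuring 2.25 Å at the transition state, and I set that beside C7-C3 measuring 1.54 Å at the product end of the path.

Charges are IAO charges and bond orders are Wiberg bond orders in the IAO basis, at B3LYP-D3(BJ)/def2-SVP. Three of the bonds in play stand at C7-C3 with a bond order of 0.38 at the transition state, C7-C2 with a bond order of 1.44 and C8-C3 with a bond order of 1.43. I put a figure on the new bond: C7-C3 has made 35% of its change in bond order.

Next, the methylene ends. One carbon has -0.20 e on C7 at the reactant end of the path and -0.22 e on C7 at the transition state. The other has -0.17 e on C3 at the reactant end of the path and -0.17 e on C3 at the transition state.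

Where does the saddle point lie between the two ends? The saddle point is early. Does the path pause anywhere on the way? The path has a single stage.

Now the energy. Unless something else is named, an energy here is an electronic energy at ωB97M-V/def2-TZVP on geometries from B3LYP-D3(BJ)/def2-SVP in the gas phase, and a barrier is counted from the reactant at its lowest located minimum. The climb comes out as a barrier in electronic energy above the reactant at its lowest located minimum at ωB97M-V/def2-TZVP//B3LYP-D3(BJ)/def2-SVP in the gas phase that comes to 15.0 kcal/mol.

Where does the step end? The calculation places it at a reaction energy of -22.5 kcal/mol in electronic energy between the separate, relaxed molecules of the two sides at ωB97M-V/def2-TZVP//B3LYP-D3(BJ)/def2-SVP in the gas phase.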